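How high is the barrier for `FC(F)(F)[C:7]#[N+:3][O-:4].C/[CH:8]=[CH:5]/c1ccncc1>>C[C@@H:8]1[O:4][N:3]=[C:7](C(F)(F)F)[C@H:5]1c1ccncc1`, and how much does that number depend on the level of theory?

Let us begin with the bonds. Two bonds have to be made: C7-C5 and O4-C8. Alongside them, the triple bond C7-N3 becomes a double bond and C5-C8 drops to a single bond. Now read the drawing atom by atom. C7 carries the trifluoromethyl group and is joined to N3, and N3 is joined to O4. N3 bears a formal plus charge and O4 a formal minus charge; in the product both atoms are neutral. C5 carries the pyridine ring, and C8 carries the methyl group. The chain of C7, N3 and O4 closes onto C5 and C8, so the product holds a five-membered ring of O4, N3, C7, C5 and C8.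

As drawn, from left to right, this step is a 1,3-dipolar cycloaddition of a nitrile oxide to an alkene.

At the saddle point the reacting atoms form a ring of five atoms. The saddle point and the minima on both sides were optimised at B3LYP-D3(BJ)/def2-SVP; every other level is a single point on those geometries. Two questions are open. How high does the saddle point stand above the separated molecules? And how large is the shift from one level to the next?

Energies are given in electronic energy at B3LYP-D3(BJ)/def2-SVP in the gas phase and a barrier is counted from the separated molecules, unless something else is named. The calculation arrives at a barrier that comes to 5.6 kcal/mol above the separated molecules, in electronic energy at B3LYP-D3(BJ)/def2-SVP in the gas phase. Keeping the same functional and changing the basis set brings a barrier that comes to 9.0 kcal/mol above the separated molecules, in electronic energy at B3LYP-D3(BJ)/def2-TZVP//B3LYP-D3(BJ)/def2-SVP in the gas phase. A change of functional on that basis set brings a barrier that comes to 12.6 kcal/mol above the separated molecules, in electronic energy at ωB97X-D/def2-TZVP//B3LYP-D3(BJ)/def2-SVP in the gas phase.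

Now the whole step, from the starting molecules to the product. The geometry's own level assigns it a reaction energy that comes to -47.4 kcal/mol between the separate, relaxed molecules of the two sides, in electronic energy at B3LYP-D3(BJ)/def2-SVP in the gas phase. The single point with the same functional assigns a reaction energy that comes to -42.7 kcal/mol between the separate, relaxed molecules of the two sides, in electronic energy at B3LYP-D3(BJ)/def2-TZVP//B3LYP-D3(BJ)/def2-SVP in the gas phase. The single point with the other functional assigns a reaction energy that comes to -50.2 kcal/mol between the separate, relaxed molecules of the two sides, in electronic energy at ωB97X-D/def2-TZVP//B3LYP-D3(BJ)/def2-SVP in the gas phase.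

That leaves the shifts in the barrier, taken against the level of the geometry and in the same sequence. From B3LYP-D3(BJ)/def2-SVP to B3LYP-D3(BJ)/def2-TZVP//B3LYP-D3(BJ)/def2-SVP the barrier, counted from the separated molecules, rises by 3.4 kcal/mol; both barriers are in electronic energy in the gas phase. Turning to the other functional, from B3LYP-D3(BJ)/def2-SVP to ωB97X-D/def2-TZVP//B3LYP-D3(BJ)/def2-SVP the barrier, counted from the separated molecules, rises by 7.0 kcal/mol; both barriers are in electronic energy in the gas phase.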